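`FC(F)(F)/[CH:8]=[CH:6]/[CH:7]=[CH2:4].C[C:1](C=O)=[CH2:9]`

Start with what stays the same in both reactions. You have the dienophile `C[C:1](C=O)=[CH2:9]`, with a methyl and a formyl group on C1 and a methylene end at C9. You also have a diene chain running C4, C7, C6, C8, and C4 is a methylene end in both cases. Here are the two dienes: `FC(F)(F)/[CH:8]=[CH:6]/[CH:7]=[CH2:4]` and `CO/[CH:8]=[CH:6]/[CH:7]=[CH2:4]`. What happens when they meet? Written out for the trifluoromethyl member, the reaction is `FC(F)(F)/[CH:8]=[CH:6]/[CH:7]=[CH2:4].C[C:1](C=O)=[CH2:9]>>C[C@@:1]1(C=O)[C@@H:8](C(F)(F)F)[CH:6]=[CH:7][CH2:4][CH2:9]1`, and the methoxy member is drawn the same way: `CO/[CH:8]=[CH:6]/[CH:7]=[CH2:4].C[C:1](C=O)=[CH2:9]>>CO[C@@H:8]1[CH:6]=[CH:7][CH2:4][CH2:9][C@@:1]1(C)C=O`. Read the drawing and you see two bonds form, C4-C9 and C8-C1, and a ring of six atoms closes. C7-C6 rises to a double bond, while C4-C7, C6-C8 and C9-C1 each drop to a single bond.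

What is changed? The group on C8: trifluoromethyl in one member, methoxy in the other. Notice where it sits: directly on an atom that gains a bond. What does this change do to the barrier? How far has the new bond at C8 come at the transition state? Where does charge sit on the reacting atoms?

Energies are given in electronic energy at ωB97M-V/def2-TZVP//B3LYP-D3(BJ)/def2-SVP in the gas phase and a barrier is counted from the separated molecules, unless something else is named. The members are compared by their exo transition states, and the endo ones are left out. Take the barrier now. In the calculation, going from the methoxy member to the trifluoromethyl member raises the barrier in electronic energy above the separated molecules at ωB97M-V/def2-TZVP//B3LYP-D3(BJ)/def2-SVP in the gas phase by 1.7 kcal/mol, from 18.6 kcal/mol to 20.3 kcal/mol. The calculation holds a second pair of barriers for you to set beside these: the barrier in electronic energy above the separated molecules at B3LYP-D3(BJ)/def2-SVP in the gas phase for the trifluoromethyl member, 11.8 kcal/mol, is higher than that for the methoxy member, 10.2 kcal/mol.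

Now step inside each transition state. For everything that comes now, the bond orders are of Wiberg's kind, in the IAO basis and the charges are IAO charges, at B3LYP-D3(BJ)/def2-SVP. The changed group stands on C8. The bond to ask about next is C8-C1. How far has it come? In the optimised structures, the share of its change in bond order that C8-C1 has made at the transition state of the trifluoromethyl member, 20%, is larger than that at the transition state of the methoxy member, 13%. And the other new bond, C4-C9? Here the two members are about the same in the share of its change in bond order that C4-C9 has made and the charge on C9, all at the transition state. Which of the two has come further within each member? At the transition state of the methoxy member, C8-C1 is less advanced than C4-C9, and at the transition state of the trifluoromethyl member, C8-C1 is less advanced than C4-C9. Where on the path do you stand? The transition state is early in both members. And where does each step end? In the calculation, the reaction energy in electronic energy between the separate, relaxed molecules of the two sides at ωB97M-V/def2-TZVP//B3LYP-D3(BJ)/def2-SVP in the gas phase for the methoxy member, -37.8 kcal/mol, is higher than that for the trifluoromethyl member, -42.5 kcal/mol.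

Now the charges, beginning at the atom that holds the changed group. You find that the charge on C8 at the transition state of the methoxy member, 0.10 e, is more positive than that at the transition state of the trifluoromethyl member, -0.20 e. At C1, the other end of that new bond, the charge on C1 at the transition state of the trifluoromethyl member, -0.02 e, is more positive than that at the transition state of the methoxy member, -0.07 e. Now go to the methylene end of the diene: the charge on C4 at the transition state of the methoxy member, -0.26 e, is more negative than that at the transition state of the trifluoromethyl member, -0.22 e. Does the charge on C4 at the transition state go along with the barrier in this pair?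

In this pair the lower barrier in electronic energy above the separated molecules at ωB97M-V/def2-TZVP//B3LYP-D3(BJ)/def2-SVP in the gas phase goes with the more negative charge on C4 at the transition state.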